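Reading `Br[C:3](CCCC/[CH:5]=[CH:8]/[CH:4]=[CH2:6])=[CH2:2]>>Br[C@:3]12CCCC[C@@H:5]1[CH:8]=[CH:4][CH2:6][CH2:2]2` from left to right, the bonds to be made are C6-C2 and C5-C3. C2-C3, C6-C4 and C8-C5 each drop to a single bond, and C4-C8 rises to a double bond. The atoms C5, C8, C4 and C6 make up the diene, C2 and C3 are the alkene carbons, the bromine atom sits on C3, and four methylene groups link C3 to C5. The product holds two six-membered rings that share one bond, with the bromine atom on a shared carbon. As drawn, from left to right, this step is an intramolecular Diels-Alder reaction. In the calculation the saddle point has a trans ring fusion.

How high is the climb to that saddle point, and which number does "the barrier" stand for? How far does the number move with the kind of energy, and how far with the level of theory on fixed geometries? Unless the sentence names something else, read every energy as electronic energy at ωB97M-V/def2-TZVP on geometries from B3LYP-D3(BJ)/def2-SVP in the gas phase and every barrier as measured from the reactant at its lowest located minimum. On this convention the step has a barrier that comes to 26.3 kcal/mol in electronic energy above the reactant at its lowest located minimum at ωB97M-V/def2-TZVP//B3LYP-D3(BJ)/def2-SVP in the gas phase.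

The kinds of energy now follow one another. Next in the series stands a barrier that comes to 27.0 kcal/mol in electronic energy with zero-point energy above the reactant at its lowest located minimum at ωB97M-V/def2-TZVP//B3LYP-D3(BJ)/def2-SVP in the gas phase. Going from electronic energy to electronic energy with zero-point energy at B3LYP-D3(BJ)/def2-SVP in the gas phase moves the barrier, counted from the reactant at its lowest located minimum, by 0.7 kcal/mol: the two values count as about the same. Enthalpy brings a barrier that comes to 25.6 kcal/mol in enthalpy above the reactant at its lowest located minimum at ωB97M-V/def2-TZVP//B3LYP-D3(BJ)/def2-SVP in the gas phase. Going from electronic energy to enthalpy at B3LYP-D3(BJ)/def2-SVP in the gas phase moves the barrier, counted from the reactant at its lowest located minimum, by 0.7 kcal/mol: the two values count as about the same. The step then shows a barrier that comes to 30.6 kcal/mol in free energy (harmonic, 1 atm) above the reactant at its lowest located minimum at ωB97M-V/def2-TZVP//B3LYP-D3(BJ)/def2-SVP in the gas phase. Going from electronic energy to free energy (harmonic, 1 atm) at B3LYP-D3(BJ)/def2-SVP in the gas phase raises the barrier, counted from the reactant at its lowest located minimum, by 4.3 kcal/mol.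

The treatment of low modes after Grimme gives each vibration an entropy between that of a harmonic oscillator and that of a free rotor, closer to the rotor the softer the vibration, while zero-point energy and enthalpy stay harmonic. This treatment yields a barrier that comes to 29.3 kcal/mol in free energy (low modes after Grimme, 1 atm) above the reactant at its lowest located minimum at ωB97M-V/def2-TZVP//B3LYP-D3(BJ)/def2-SVP in the gas phase. Going from electronic energy to free energy (low modes after Grimme, 1 atm) at B3LYP-D3(BJ)/def2-SVP in the gas phase raises the barrier, counted from the reactant at its lowest located minimum, by 3.0 kcal/mol. The standard state is the last term in the series, and there the step has a barrier that comes to 30.6 kcal/mol in free energy (harmonic, 1 M) above the reactant at its lowest located minimum at ωB97M-V/def2-TZVP//B3LYP-D3(BJ)/def2-SVP in the gas phase. Beside it stands a barrier that comes to 29.3 kcal/mol in free energy (low modes after Grimme, 1 M) above the reactant at its lowest located minimum at ωB97M-V/def2-TZVP//B3LYP-D3(BJ)/def2-SVP in the gas phase.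

The geometries can stay fixed while the method for the energy is exchanged. Keeping the structures of the saddle point and of the minima on both sides as B3LYP-D3(BJ)/def2-SVP gave them, the barrier in electronic energy above the reactant at its lowest located minimum in the gas phase is 20.6 kcal/mol at B3LYP-D3(BJ)/def2-SVP, 21.3 kcal/mol at B3LYP-D3(BJ)/6-31G(d), 24.0 kcal/mol at B3LYP-D3(BJ)/def2-TZVP, 18.9 kcal/mol at PBE0-D3(BJ)/def2-SVP and 26.3 kcal/mol at ωB97M-V/def2-TZVP. Each level can also be set against the level of the geometries. In electronic energy in the gas phase, the change from B3LYP-D3(BJ)/def2-SVP to B3LYP-D3(BJ)/6-31G(d)//B3LYP-D3(BJ)/def2-SVP moves the barrier, counted from the reactant at its lowest located minimum, by 0.7 kcal/mol: the two values count as about the same. In electronic energy in the gas phase, the change from B3LYP-D3(BJ)/def2-SVP to B3LYP-D3(BJ)/def2-TZVP//B3LYP-D3(BJ)/def2-SVP raises the barrier, counted from the reactant at its lowest located minimum, by 3.4 kcal/mol. In electronic energy in the gas phase, the change from B3LYP-D3(BJ)/def2-SVP to PBE0-D3(BJ)/def2-SVP//B3LYP-D3(BJ)/def2-SVP lowers the barrier, counted from the reactant at its lowest located minimum, by 1.7 kcal/mol.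

The step ends at the bicyclic product. It has a -47.3 kcal/mol reaction energy in electronic energy between the minima at the two ends of the path at B3LYP-D3(BJ)/def2-SVP in the gas phase. It also has a -49.9 kcal/mol reaction energy in electronic energy between the minima at the two ends of the path at ωB97M-V/def2-TZVP//B3LYP-D3(BJ)/def2-SVP in the gas phase.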